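Which bonds form and which break? Take `CC[N@H+:1]([O-:13])[CH2:8]N>>CC[NH:1][O:13][CH2:8]N`, the first reaction. Here C8-O13 forms and C8-N1 breaks, and those two bonds are the whole change as drawn. Next take `C[C:6]12N([C:11]1=[CH2:3])[CH:4]2[OH:10]>>C[C:6]1=[C:11]([CH3:3])N1[CH:4]=[O:10]`, the second reaction. Here C3-H10 forms, while O10-H10 and C6-C4 break. Three other bonds change their order in the drawing: C4-O10 rises to a double bond, C6-C11 rises to a double bond, and C3-C11 drops to a single bond.

Now go back and read `CC[N@H+:1]([O-:13])[CH2:8]N`, the start of the opening reaction, atom by atom. You begin at N1, a nitrogen with four substituents: an ethyl group, a hydrogen, the oxygen O13 and the methylene carbon C8. N1 carries a formal positive charge and O13 a formal negative charge, and these two atoms are directly bonded. O13 has N1 as its single neighbour. On its other side, C8 bears an amino group, whose nitrogen has no label and keeps its bonds.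

Now let the change happen in your head. C8 leaves N1 and lands on O13, its neighbour, and the methylene group has moved across by one atom. The result is `CC[NH:1][O:13][CH2:8]N`. Read along it and you pass from the ethyl group through N1 and O13 to C8, and on to the amino group. N1 keeps its hydrogen and its ethyl group. O13 now stands between two atoms, and both formal charges are gone. The hydrogens of this reaction sit on the ethyl group, on N1, on C8 and on the amino group, and none of them stands at a bond that changes.

The second reaction starts from `C[C:6]12N([C:11]1=[CH2:3])[CH:4]2[OH:10]`. Two three-membered rings share the bond between C6 and the nitrogen. One ring holds C6, the nitrogen and C11; the other holds C6, the nitrogen and C4. C6 carries a methyl group. C11 carries the methylene carbon C3 through a double bond outside the ring. C4 carries a hydrogen and the hydroxyl group, which is O10 with its hydrogen H10.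

Track H10 now. It leaves O10 and ends on C3, and C3 has become the carbon of a methyl group. The ring that holds C4 opens where C6-C4 breaks. C4 stays on the nitrogen, and with O10 it makes a formyl group there. C6 and C11 stay in the remaining three-membered ring, now joined by a double bond, each with a methyl group on it. You arrive at `C[C:6]1=[C:11]([CH3:3])N1[CH:4]=[O:10]`. At the transition state the reacting atoms form a ring of six atoms: H10, O10, C4, C6, C11 and C3.

Put the two drawings side by side. In both, the atoms at the start are the atoms at the end, and the connections between them change. In both, a bond breaks at one atom and a new bond closes at another. Much else sets them apart. The first reaction runs along an open chain with no ring at either end, and it starts from a pair of formal charges. The second reaction starts from a neutral molecule with two three-membered rings and ends with one such ring. Run your eye along the labels at the changing bonds of both drawings, and you come to what pairs them: one or more of the bonds that form or break in the second reaction end at a hydrogen atom, in the first reaction none does; both start from one molecule and end as one; the two are paired because their electronic barriers lie within 5.0 kcal/mol, their heavy atoms within three, they share no molecule and are not of one class.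

All barriers here stand at ωB97M-V/def2-TZVP on geometries from B3LYP-D3(BJ)/def2-SVP in the gas phase; each barrier is counted from the minimum at the reactant end of the path. Zero-point and thermal terms come from a frequency calculation at B3LYP-D3(BJ)/def2-SVP, at 298.15 K. The barrier of the first reaction, kind by kind, in kcal/mol: 52.8 (electronic energy), 50.2 (with zero-point energy), 50.5 (enthalpy), 49.5 (free energy, harmonic, 1 atm), 49.7 (free energy, low modes after Grimme, 1 M). The second reaction's barrier in kcal/mol: electronic energy 48.2; with zero-point energy 43.7; enthalpy 43.7; free energy (harmonic, 1 atm) 43.5; free energy (low modes after Grimme, 1 M) 43.6. A move of the standard state from 1 atm to 1 M changes neither free-energy barrier: one species goes in and one saddle point comes out in each reaction. The low modes' treatment after Grimme moves the first reaction's barrier by +0.2 and the second's by +0.1 kcal/mol in the last step, apart from the standard state.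

The first reaction's barrier is the higher in both: by 4.6 kcal/mol in electronic energy and by 6.1 kcal/mol in free energy (low modes after Grimme, 1 M), a gap wider by 1.5 kcal/mol. Zero-point energy gives +1.9, the step to enthalpy +0.3, the step to free energy -0.8 and the last step +0.1 kcal/mol to the first reaction's barrier less the second's; a plus raises the first reaction's barrier against the second's. No other step moves the gap as far as zero-point energy does; among pairs of this kind (a hydrogen at the changing bonds in one reaction alone; both from one molecule to one) chosen as this one is, computed alike, in which one step leads at all, it is that step in 74 of every 100; what zero-point energy gives, the step to free energy takes back in part. Zero-point energy shifts the second reaction's barrier by -4.5 and the first reaction's by -2.6 kcal/mol; the lower of the two steps is the second reaction's.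

In the second reaction as drawn, O10-H10 sits in the hydroxyl group on C4, the carbon that belongs to one of the two three-membered rings. The drawings show ten bonds to hydrogen at the start of the first reaction and seven at the start of the second. Above 2,500 cm-1 the first reaction has ten modes in the reactant and ten at the saddle point, the second seven and six; in both the first count equals the number of bonds to hydrogen atoms; the second reaction has one such mode fewer at its saddle point and one bond to hydrogen that breaks, O10-H10; the first reaction has none fewer and none that breaks. The first reaction's zero-point step has +0.7 from the modes above 2,500 cm-1 and -3.3 kcal/mol from all other modes together, the second's -5.6 and +1.1 kcal/mol: the part of the modes above 2,500 cm-1 is the lower in the second reaction. As in 79 of 100 pairs of this kind, the reaction with a hydrogen among the atoms whose bonds form or break has the lower zero-point step; this share is counted over all pairs of the kind, and asks only which zero-point step is the lower. The modes above 2,500 cm-1 are the stretches of the bonds to hydrogen; in the second reaction the hydrogen whose bond breaks has no such stretch at the saddle point, and that stretch's zero-point energy comes off the barrier; the modes above 2,500 cm-1 put 6.3 kcal/mol between the two zero-point steps, and all other modes together close 4.4 kcal/mol of that gap again.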